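`O=[C:5]=[CH:4]c1cccs1.Fc1cc(F)cc([CH:1]=[O:9])c1>>O=[C:5]1[C@H:4](c2cccs2)[C@H:1](c2cc(F)cc(F)c2)[O:9]1`

`O=[C:5]=[CH:4]F.Fc1cc(F)cc([CH:1]=[O:9])c1>>O=[C:5]1[C@H:4](F)[C@H:1](c2cc(F)cc(F)c2)[O:9]1`

As drawn, from left to right, either reaction is a [2+2] cycloaddition of a ketene with a carbonyl compound to a beta-lactone.

One change separates the two drawings: the group on C4. In the 2-thienyl member, C4 carries a 2-thienyl group; in the fluoro member, it carries a fluorine atom. The 2-thienyl group is a five-membered ring of four carbons and one sulfur, attached through the carbon next to the sulfur. Everything else in the two drawings is shared.

In each ketene, C5 is double-bonded to its own oxygen and to C4, and C4 bears one hydrogen beside the varied group. The partner in both members is one aldehyde: a benzene ring with two fluorine atoms, each meta to the aldehyde carbon C1. C1 is double-bonded to O9 and bears one hydrogen.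

Two bonds form in both members: C4-C1 and C5-O9. C4-C5 drops to a single bond. C1-O9 drops to a single bond. The varied group sits directly on a reacting atom, as C4 is one end of the new bond C4-C1.

Each product is a four-membered ring of three carbons and one oxygen. Its ring runs C5, C4, C1, O9 and closes on C5. C5 is the carbonyl carbon of the ring, C4 bears hydrogen and the varied group, and C1 bears hydrogen and the difluorophenyl ring.

Two barriers that lie 1.0 kcal/mol or less apart count as too close to call; each structure is the one optimised in the gas phase, and the solvent model is laid on it by a single point; the barriers are told in electronic energy, all of them at B3LYP-D3(BJ)/def2-SVP; either member's barrier starts from the separated molecules.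

In the gas phase the barrier is 12.5 kcal/mol for the 2-thienyl member and 8.1 kcal/mol for the fluoro member: the two lie 4.4 kcal/mol apart, and the fluoro member has the lower barrier.

The barriers in a conductor-like polarizable continuum model of toluene are 12.9 kcal/mol for the 2-thienyl member and 8.5 kcal/mol for the fluoro member: the fluoro member has the lower one, by 4.4 kcal/mol.

The barriers move by +0.4 kcal/mol for the 2-thienyl member and by +0.4 kcal/mol for the fluoro member between the gas phase and the conductor-like model of toluene; the gap, the fluoro member's barrier less the 2-thienyl member's, stays at -4.4 kcal/mol: no move, to the tenth.

With 458 pairs of 356 reactions of this class counted, the median size of a barrier's move is 0.5 kcal/mol, that of a gap's move 0.3 kcal/mol; 0.7 kcal/mol or less holds for eight of ten gaps; where the gap is called in the gas phase, in 335 pairs, the order holds in the conductor-like model of toluene in 318, turns in none and is too close to call in 17; this pair is among those counted.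

With a further pair of the class in view, carry the gap over from the gas phase to the conductor-like model of toluene unchanged and allow 0.7 kcal/mol, which covers eight cases of ten; the barriers themselves move somewhat further: 0.5 kcal/mol in the median against 0.3 kcal/mol, less than twice as far; these numbers are on the change of medium alone, not on how true the continuum model is.

Here the gap moves by 0.0 kcal/mol and so lies within the 0.7 kcal/mol that eight of ten keep; the pair's order holds: the fluoro member has the lower barrier in the gas phase and in the conductor-like model of toluene.

How often such an estimate holds was counted on some computed cases of the class; for further cases it may hold less often.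

The gas-phase barriers are better taken from ωB97M-V/def2-TZVP, which on the same geometries gives 21.6 kcal/mol for the 2-thienyl member and 13.3 kcal/mol for the fluoro member.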